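In `C[C:4]1=[C:1](F)[C@H:6]2CC[C@@H:8]1[C:5]2=[O:9]>>C[C:4]1=[CH:8]CC[CH:6]=[C:1]1F.[C-:5]#[O+:9]`, two bonds have to break, C6-C5 and C8-C5, and no new link between two atoms has to be made. What has to be made is multiple bonding. C6-C1 rises to a double bond and C4-C8 rises to a double bond, while C1-C4 drops to a single bond. C5-O9, drawn double in the reactant, is drawn triple in the product. In the reactant C5 bridges C6 and C8, the two ring carbons that each carry one hydrogen; C1 bears the fluorine and C4 the methyl group. The six-membered ring of C1, C4, C8, C6 and two methylene carbons stays whole and ends up as the diene `CC1=CCCC=C1F`, and C5 leaves with O9 as `[C-]#[O+]`. The step drawn here, read from left to right, is a cheletropic loss of carbon monoxide from a cyclic ketone to a diene.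

The saddle point and the minima on both sides were optimised at B3LYP-D3(BJ)/def2-SVP, and each other level in this account is a single point on those geometries. How high does the saddle point stand above the reactant? How far does that number differ from one level to the next? And what energy separates the two sides of the step? Unless something else is named, an energy here is an electronic energy at B3LYP-D3(BJ)/def2-SVP in the gas phase, and a barrier is counted from the reactant at its lowest located minimum.

The shifts come first, taken one functional after another and, within a functional, one basis set after another. For the first single point, set against B3LYP-D3(BJ)/def2-SVP, B3LYP/6-31G(d)//B3LYP-D3(BJ)/def2-SVP moves the barrier, counted from the reactant at its lowest located minimum, by 0.8 kcal/mol, which counts as about the same, both in electronic energy in the gas phase. A second functional on that basis set comes next, and set against B3LYP-D3(BJ)/def2-SVP, M06-2X/6-31G(d)//B3LYP-D3(BJ)/def2-SVP raises the barrier, counted from the reactant at its lowest located minimum, by 1.7 kcal/mol, both in electronic energy in the gas phase. The third functional appears on two basis sets. On the first of them, set against B3LYP-D3(BJ)/def2-SVP, ωB97X-D/6-311+G(d,p)//B3LYP-D3(BJ)/def2-SVP raises the barrier, counted from the reactant at its lowest located minimum, by 5.4 kcal/mol, both in electronic energy in the gas phase. On the second, set against B3LYP-D3(BJ)/def2-SVP, ωB97X-D/def2-TZVP//B3LYP-D3(BJ)/def2-SVP raises the barrier, counted from the reactant at its lowest located minimum, by 5.1 kcal/mol, both in electronic energy in the gas phase.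

The heights themselves stand in the same order, with the level of the geometry at the head. For this saddle point, on the geometries optimised at B3LYP-D3(BJ)/def2-SVP, the saddle point's and those of the minima on both sides, the barrier in electronic energy above the reactant at its lowest located minimum in the gas phase comes to 34.0 kcal/mol at B3LYP-D3(BJ)/def2-SVP, 33.2 kcal/mol at B3LYP/6-31G(d), 35.6 kcal/mol at M06-2X/6-31G(d), 39.4 kcal/mol at ωB97X-D/6-311+G(d,p) and 39.1 kcal/mol at ωB97X-D/def2-TZVP.

Now the energy between the two sides, with the diene and carbon monoxide apart from each other, again level by level. The step as drawn carries a reaction energy of 9.0 kcal/mol in electronic energy between the separate, relaxed molecules of the two sides at B3LYP-D3(BJ)/def2-SVP in the gas phase. Next stand a reaction energy of 4.9 kcal/mol in electronic energy between the separate, relaxed molecules of the two sides at B3LYP/6-31G(d)//B3LYP-D3(BJ)/def2-SVP in the gas phase and a reaction energy of 7.5 kcal/mol in electronic energy between the separate, relaxed molecules of the two sides at M06-2X/6-31G(d)//B3LYP-D3(BJ)/def2-SVP in the gas phase. The two remaining entries are a reaction energy of 9.0 kcal/mol in electronic energy between the separate, relaxed molecules of the two sides at ωB97X-D/6-311+G(d,p)//B3LYP-D3(BJ)/def2-SVP in the gas phase and a reaction energy of 7.8 kcal/mol in electronic energy between the separate, relaxed molecules of the two sides at ωB97X-D/def2-TZVP//B3LYP-D3(BJ)/def2-SVP in the gas phase.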